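How far can the median of a class stand in for one of its members? Let us try the question on a single case, and you can follow it from the drawings alone.

Look at the reactant, `N[C:9](=O)[NH:3]O[CH:4]=[O:7]`. You see N3 bonded to the carbon C9 on one side and to an oxygen on the other side. That oxygen carries C4, and C4 is drawn with a double bond to O7. Now look at the product, `N[C:9](=O)[O:7][CH:4]1O[NH:3]1`. What has happened to the group on C9? It has left N3 and now hangs on O7. In the language of bonds, N3-C9 breaks and C9-O7 forms. What becomes of N3? The bond N3-C4 forms, and C4, the bridging oxygen and N3 are now a ring of three atoms in the drawn product. The bond C4-O7 drops to a single bond. At the saddle point the reacting atoms N3, C4, O7 and C9 form a ring of four atoms.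

To which class does this belong, and what is counted in it? The class is defined by the bonds that form, break and change their bond order (N3-C4 and C9-O7 form, N3-C9 breaks, and C4-O7 changes its bond order), by one reactant molecule and by the RGD1 data set, computed anew at B3LYP-D3(BJ)/def2-SVP; nothing else is shared by rule. The numbers of the class are counted over the 33 reactions of this class from the RGD1 data set that we have computed anew, each with a path of our own that joins its two ends.

Before you meet an energy you need the convention: the level is ωB97M-V/def2-TZVP//B3LYP-D3(BJ)/def2-SVP in the gas phase and the energies are given in electronic energy, unless something else is named; a barrier is counted from the minimum at the reactant end of the path. Where does the class sit? Its anchor is a median barrier of the class of 67.8 kcal/mol in electronic energy above the minimum at the reactant end of the path. Toward the bottom of the spread you find a 10th-percentile barrier of the class of 59.5 kcal/mol.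

Now the estimate for our case, which is a reading from the other members and is something other than a calculation of this molecule. What did it say, and how did it fare? Here the class card's estimate of 68.2 kcal/mol for the barrier in electronic energy above the minimum at the reactant end of the path at ωB97M-V/def2-TZVP//B3LYP-D3(BJ)/def2-SVP in the gas phase, made without this reaction, came out 2.7 kcal/mol too high. How good is such a reading across the counted reactions? The count gives a mean absolute error of 6.2 kcal/mol for the card's own estimate of the barrier in electronic energy (the median of the other members), each member left out in turn.

What does this molecule's own path give? For the climb, the calculation finds a barrier of 65.5 kcal/mol in electronic energy above the minimum at the reactant end of the path at ωB97M-V/def2-TZVP//B3LYP-D3(BJ)/def2-SVP in the gas phase. Across the whole path it has a reaction energy of 25.7 kcal/mol in electronic energy between the minima at the two ends of the path at ωB97M-V/def2-TZVP//B3LYP-D3(BJ)/def2-SVP in the gas phase.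

The lengths remain. Take the breaking bond of the class: it shows a median N3-C9 length of 1.72 Å at the transition states of the class and a 10th-percentile N3-C9 length of 1.60 Å. For the two forming bonds you have a 90th-percentile N3-C4 length of 1.60 Å and a 90th-percentile C9-O7 length of 1.90 Å. What did the card say for our three bonds? For the ring-closing bond, the class card's estimate of 1.49 Å for N3-C4 at the transition state, made without this reaction, came out 0.05 Å too long. For the bond to oxygen, the class card's estimate of 1.81 Å for C9-O7 at the transition state, made without this reaction, came out 0.12 Å too short. For the bond that is given up, the class card's estimate of 1.72 Å for N3-C9 at the transition state, made without this reaction, came out 0.19 Å too short. The optimised saddle point of this reaction itself has N3-C4 at 1.44 Å and C9-O7 at 1.93 Å and N3-C9 at 1.91 Å at the transition state.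

One word on how far the bonds have come needs a definition: the bond orders are of Wiberg's kind, in the IAO basis, at B3LYP-D3(BJ)/def2-SVP. Which of the two new bonds has come further? By that count, at the transition state, N3-C4 is further along than C9-O7. And where does the saddle point lie on the path? In the calculation, this is a late transition state.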